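`C1C[C@H:9]([CH3:7])[O:5]1`

Three bonds are rearranged as drawn: C7-H9 forms, while C9-H9 breaks and C7-C9 breaks. The reactant `C1C[C@H:9]([CH3:7])[O:5]1` is a four-membered cyclic ether in which C9, the ring carbon next to O5, carries both the hydrogen H9 and the methyl carbon C7. Both substituents leave C9 in the same step and join each other, giving methane, `[CH4:7]`. What remains is the ring `[C-:9]1=[O+:5]CC1`, drawn with a formal negative charge on C9 and a formal positive charge on O5. In the drawn structures C9-O5 rises to a double bond. At the saddle point the atoms C9, H9 and C7 form a three-membered ring, and the changing bond C9-O5 lies outside that ring.

The structures leave the energetics open. How high is the barrier for expelling methane from a single carbon atom? How does the energy of the two products stand against that of the reactant? And by how much does each number differ when the same stationary points are evaluated at another level? The saddle point and the minima on both sides of it were optimised once, and every other level is a single point on those geometries. For what comes next, the level is B3LYP-D3(BJ)/def2-SVP in the gas phase and the energies are given in electronic energy, unless something else is named; a barrier is counted from the minimum at the reactant end of the path.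

At the geometry's own level the step has a barrier in electronic energy above the minimum at the reactant end of the path at B3LYP-D3(BJ)/def2-SVP in the gas phase that comes to 86.5 kcal/mol. Between the ends of the path the calculation finds a reaction energy in electronic energy between the minima at the two ends of the path at B3LYP-D3(BJ)/def2-SVP in the gas phase that comes to 63.5 kcal/mol.

The next level to consider yields a barrier in electronic energy above the minimum at the reactant end of the path at M06-2X/def2-TZVP//B3LYP-D3(BJ)/def2-SVP in the gas phase that comes to 91.7 kcal/mol. Set against the starting level, going from B3LYP-D3(BJ)/def2-SVP to M06-2X/def2-TZVP//B3LYP-D3(BJ)/def2-SVP, in electronic energy in the gas phase, raises the barrier, counted from the minimum at the reactant end of the path, by 5.2 kcal/mol. The accompanying value for the whole step is a reaction energy in electronic energy between the minima at the two ends of the path at M06-2X/def2-TZVP//B3LYP-D3(BJ)/def2-SVP in the gas phase that comes to 62.3 kcal/mol.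

The remaining level assigns the step a barrier in electronic energy above the minimum at the reactant end of the path at ωB97M-V/def2-TZVP//B3LYP-D3(BJ)/def2-SVP in the gas phase that comes to 90.9 kcal/mol. Here going from B3LYP-D3(BJ)/def2-SVP to ωB97M-V/def2-TZVP//B3LYP-D3(BJ)/def2-SVP, in electronic energy in the gas phase, raises the barrier, counted from the minimum at the reactant end of the path, by 4.4 kcal/mol. For the products relative to the reactant, the computed result is a reaction energy in electronic energy between the minima at the two ends of the path at ωB97M-V/def2-TZVP//B3LYP-D3(BJ)/def2-SVP in the gas phase that comes to 60.0 kcal/mol.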